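`C[C@:4](N)([CH2:1]O)[CH2:2][O:6]N`

C2-C1, C4-O6, C4-C1 and C2-O6 are the bonds to make and break in `C[C@:4](N)([CH2:1]O)[CH2:2][O:6]N>>C[C@@:4](N)([O:6]N)[CH2:2][CH2:1]O`. This step is classed by the bonds that change in it: a carbon-carbon bond forms, a carbon-oxygen bond forms, a carbon-carbon bond breaks and a carbon-oxygen bond breaks; the other members are steps that start from one molecule, taken from two public data sets and computed anew, that share this pattern. Of a structure only the changing bonds, and which of them have an atom in common, decide on membership; 10 non-hydrogen atoms is the largest member's size.

The starting material, `C[C@:4](N)([CH2:1]O)[CH2:2][O:6]N`, is an open chain with no ring in it and no formal charge. Its C4 is a quaternary carbon and a stereocentre, with four different groups on it: a methyl group, an amino group, the hydroxymethyl group whose methylene carbon is C1, and the methylene carbon C2. C2 carries O6, and O6 carries a second amino group, which gives an aminooxy group on that methylene. C1 and C2 are linked through C4 in the reactant, with no direct bond between them. O6 and C4 are likewise separated by C2. In the step, C4-C1 breaks and C2-O6 breaks, while C2-C1 forms and C4-O6 forms. At the saddle point the reacting atoms C1, C2, O6 and C4 make a ring of four atoms. What is new in the product, `C[C@:4](N)([CH2:2][CH2:1]O)[O:6]N`, is an aminooxy group on C4 through O6, and a hydroxyethyl chain on C4, in which C2 bears C1 and C1 bears the hydroxyl group.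

Geometries from B3LYP-D3(BJ)/def2-SVP; on them electronic energies in the gas phase, barriers from the minimum at the reactant end of the path. The barrier of this step: 77.7 kcal/mol at B3LYP/def2-SVP; 77.1 kcal/mol at B3LYP-D3(BJ)/def2-SVP; the move, -0.6 kcal/mol. In its class, 95 steps computed alike, the same change comes to -0.6 kcal/mol in the median and to between -1.2 kcal/mol and 0.0 kcal/mol in eight of ten: this step lies inside that span. Take the barrier at B3LYP/def2-SVP of a next step computed alike and add the median of its class; the barrier at B3LYP-D3(BJ)/def2-SVP should lie within 0.6 kcal/mol of that: in the class itself that held for eight of ten or more of the steps. This step's own barriers, 77.7 kcal/mol at B3LYP/def2-SVP and 77.1 kcal/mol at B3LYP-D3(BJ)/def2-SVP, differ by 0.6 kcal/mol; the class's median added gives a sum of 77.1 kcal/mol, 0.0 kcal/mol away: within the allowance. This step belongs to the 95 steps counted.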